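Notes for later, the sulfenate step. Start from the drawing: `C[S:7][O:8][C:5]1([C:1]#[C:3]C2CCC2)CCC1>>C[S@:7](=[O:8])[C:3](C1CCC1)=[C:1]=[C:5]1CCC1`. On the left, C5 is a carbon of a cyclobutane ring and carries both O8 and the alkyne carbon C1. O8 is bonded to S7, and S7 carries a methyl group. At the other end of the triple bond, C3 carries a cyclobutyl group. On the right, S7 still has its methyl group, but it is now bonded to C3 as well, and O8 is bonded to S7 alone. C1 stands between two double bonds, one to C3 and one to C5. Both four-membered rings come through as drawn.

Bond by bond: C3-S7 forms and C5-O8 breaks. O8-S7 rises to a double bond, and so does C1-C5. C3-C1 is drawn triple on the left and double on the right.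

The step drawn here, read from left to right, is a [2,3]-sigmatropic rearrangement of a propargylic sulfenate to an allenyl sulfoxide.

At the saddle point the reacting atoms form a ring of five atoms. That saddle point and the minima on both sides were optimised at B3LYP-D3(BJ)/def2-SVP. The levels PBE0-D3(BJ)/def2-SVP and ωB97X-D/def2-SVP are single points on those geometries. Open questions: how high is the barrier at each of the three levels, what does the reaction energy come to, and how far apart are the numbers?

Here the level is B3LYP-D3(BJ)/def2-SVP in the gas phase, energies are told in electronic energy and a barrier is measured from the reactant at its lowest located minimum, save where something else is named.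

Begin with the level of the geometries. The step has a barrier of 22.4 kcal/mol at B3LYP-D3(BJ)/def2-SVP in the gas phase, in electronic energy, above the reactant at its lowest located minimum. Its two ends are separated by a reaction energy of 8.6 kcal/mol at B3LYP-D3(BJ)/def2-SVP in the gas phase, in electronic energy, between the reactant and the product, each at its lowest located minimum.

Keep the geometries and change the level. The same saddle point now comes out with a barrier of 23.8 kcal/mol at PBE0-D3(BJ)/def2-SVP//B3LYP-D3(BJ)/def2-SVP in the gas phase, in electronic energy, above the reactant at its lowest located minimum. For the two ends, the calculation has a reaction energy of 7.3 kcal/mol at PBE0-D3(BJ)/def2-SVP//B3LYP-D3(BJ)/def2-SVP in the gas phase, in electronic energy, between the reactant and the product, each at its lowest located minimum. As a shift, set against B3LYP-D3(BJ)/def2-SVP, PBE0-D3(BJ)/def2-SVP//B3LYP-D3(BJ)/def2-SVP raises the barrier, counted from the reactant at its lowest located minimum, by 1.4 kcal/mol; both barriers are in electronic energy in the gas phase.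

One level remains. Here the step has a barrier of 29.5 kcal/mol at ωB97X-D/def2-SVP//B3LYP-D3(BJ)/def2-SVP in the gas phase, in electronic energy, above the reactant at its lowest located minimum. Its two ends come with a reaction energy of 10.8 kcal/mol at ωB97X-D/def2-SVP//B3LYP-D3(BJ)/def2-SVP in the gas phase, in electronic energy, between the reactant and the product, each at its lowest located minimum. And the shift for this last one: set against B3LYP-D3(BJ)/def2-SVP, ωB97X-D/def2-SVP//B3LYP-D3(BJ)/def2-SVP raises the barrier, counted from the reactant at its lowest located minimum, by 7.1 kcal/mol; both barriers are in electronic energy in the gas phase. Outside that comparison, ωB97M-V/def2-TZVP, which benchmarks usually find more accurate, gives this step a barrier of 24.9 kcal/mol and a reaction energy of +1.9 kcal/mol on the same geometries. By experiment this kind of rearrangement runs downhill, even where a calculation makes it uphill: in solution, propargylic sulfenates as a rule turn wholly into the allenyl sulfoxides.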